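The question is which bonds change in the step `[NH:6]=[CH2:9].C=[CH:2][CH:4](N)[OH:3]>>C=[CH:2][CH2:9][NH2:6].N[CH:4]=[O:3]`, and how high its barrier stands. Steps of two public data sets, computed anew, with the same pattern of forming, breaking and order-changing bonds between the same elements make up its class. In methanimine, the imine carbon C9 carries two hydrogens and a double bond to N6, and N6 carries one hydrogen. The other reactant is an amino alcohol that bears a vinyl group. C4 is its saturated carbon: it carries one hydrogen, an amino group, the hydroxyl oxygen O3 and the vinyl group. The hydroxyl hydrogen H3 is bonded to O3. C2 is the inner carbon of the vinyl group and is bonded to C4; it carries one hydrogen and a double bond to the terminal methylene carbon, which has no label. Two bonds form and two bonds break between the two molecules. C9-C2 forms, joining the imine carbon to the vinyl carbon, and N6-H3 forms, with H3 passing from oxygen to nitrogen. C2-C4 breaks, and H3-O3 breaks. Two further bonds change their order as drawn: C9-N6 drops to a single bond, and C4-O3 rises to a double bond. No bond to the amino group on C4 changes, and the double bond to the terminal methylene carbon stands on both sides of the reaction. At the saddle point the reacting atoms C9, C2, C4, O3, H3 and N6 form a ring of six atoms. The new carbon-carbon bond gives allylamine, in which C9 is a methylene carbon between the vinyl group and N6, and N6 is an amino nitrogen bearing the former H3 and its own hydrogen. The second product is formamide: C4 keeps its hydrogen and amino group and bears O3 as a carbonyl oxygen. Counted from the separated molecules: electronic energies, gas phase, geometries from B3LYP-D3(BJ)/def2-SVP throughout. This step's barrier is 47.2 kcal/mol at M06-2X/def2-TZVP and 48.7 kcal/mol at ωB97M-V/def2-TZVP: it moves by +1.5 kcal/mol. The 130 steps of its class computed alike show +0.6 kcal/mol in the median for that change, eight of ten between -0.6 kcal/mol and +1.4 kcal/mol: this step lies over the upper end of that span. For a next step of this class computed alike: add the class's median to the barrier at M06-2X/def2-TZVP and allow for 1.2 kcal/mol: in eight of ten or more of these steps the sum lay that near the barrier at ωB97M-V/def2-TZVP. This step's own sum, 47.8 kcal/mol, misses its barrier at ωB97M-V/def2-TZVP by 0.9 kcal/mol: within the allowance; the allowance is the longer of the span's two sides, so a step beyond the span's nearer end can still lie within the allowance; taken as it is, the barrier at M06-2X/def2-TZVP misses that at ωB97M-V/def2-TZVP by 1.5 kcal/mol; this step is one of the 130 steps counted.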